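Take the bonds that have to be made and broken in this reaction: `CC[S@@:7]([CH2:2][CH3:1])=[N:8]S(=O)(=O)c1ccoc1>>[CH2:1]=[CH2:2].CC[S:7][NH:8]S(=O)(=O)c1ccoc1`. H1-N8 forms, while H1-C1 and C2-S7 break. S7-N8 drops to a single bond, C1-C2 rises to a double bond, and C1 and C2 leave as the alkene. Which hydrogen moves? H1, from C1 to N8. And which carbon parts from sulfur? C2, the neighbour of C1. Now read the right-hand side: S7 keeps its other ethyl group, and N8 keeps its sulfonyl group and now carries the former H1.

As drawn, from left to right, this step is a syn elimination of a sulfilimine over five centres, the nitrogen taking the beta hydrogen, giving an alkene and a sulfenamide.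

Where do the structures come from? The saddle point and the minima on both sides were optimised at B3LYP-D3(BJ)/def2-SVP in the gas phase. Every other level is a single point on those geometries. So what is open? How high is the barrier at each level, what is the reaction energy at each, and by how much does each barrier differ from the one at the geometry's own level?

Unless something else is named, barriers are counted from the reactant at its lowest located minimum and given in electronic energy, in the gas phase, at B3LYP-D3(BJ)/def2-SVP.

Start at the geometry's own level, where the calculation finds a barrier of 23.4 kcal/mol above the reactant at its lowest located minimum, in electronic energy at B3LYP-D3(BJ)/def2-SVP in the gas phase. Now take the single points one at a time. The first of them gives a barrier of 31.2 kcal/mol above the reactant at its lowest located minimum, in electronic energy at M06-2X/6-31G(d)//B3LYP-D3(BJ)/def2-SVP in the gas phase. Two of the remaining levels share a name and differ in basis set. One of this pair gives a barrier of 28.3 kcal/mol above the reactant at its lowest located minimum, in electronic energy at ωB97X-D/def2-SVP//B3LYP-D3(BJ)/def2-SVP in the gas phase. The other brings a barrier of 29.7 kcal/mol above the reactant at its lowest located minimum, in electronic energy at ωB97X-D/6-311+G(d,p)//B3LYP-D3(BJ)/def2-SVP in the gas phase. The level still open carries a barrier of 35.3 kcal/mol above the reactant at its lowest located minimum, in electronic energy at ωB97M-V/def2-TZVP//B3LYP-D3(BJ)/def2-SVP in the gas phase.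

What about the two sides of the equation, with the alkene and the sulfenamide as separate molecules? Keep the same order of levels, and begin again with the geometry's own, which has a 1.3 kcal/mol reaction energy between the separate, relaxed molecules of the two sides, in electronic energy at B3LYP-D3(BJ)/def2-SVP in the gas phase. The first single point has a 4.3 kcal/mol reaction energy between the separate, relaxed molecules of the two sides, in electronic energy at M06-2X/6-31G(d)//B3LYP-D3(BJ)/def2-SVP in the gas phase. From the pair that share a name you get a 1.1 kcal/mol reaction energy between the separate, relaxed molecules of the two sides, in electronic energy at ωB97X-D/def2-SVP//B3LYP-D3(BJ)/def2-SVP in the gas phase. Its partner has a 0.6 kcal/mol reaction energy between the separate, relaxed molecules of the two sides, in electronic energy at ωB97X-D/6-311+G(d,p)//B3LYP-D3(BJ)/def2-SVP in the gas phase. The remaining level has a 7.1 kcal/mol reaction energy between the separate, relaxed molecules of the two sides, in electronic energy at ωB97M-V/def2-TZVP//B3LYP-D3(BJ)/def2-SVP in the gas phase.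

Now back to the saddle point. How far does each single point stand from the barrier you began with? Go through the levels once more, in the same order. In electronic energy in the gas phase, the change from B3LYP-D3(BJ)/def2-SVP to M06-2X/6-31G(d)//B3LYP-D3(BJ)/def2-SVP raises the barrier, counted from the reactant at its lowest located minimum, by 7.8 kcal/mol. Turn to the pair, and in electronic energy in the gas phase, the change from B3LYP-D3(BJ)/def2-SVP to ωB97X-D/def2-SVP//B3LYP-D3(BJ)/def2-SVP raises the barrier, counted from the reactant at its lowest located minimum, by 4.9 kcal/mol. For its partner, in electronic energy in the gas phase, the change from B3LYP-D3(BJ)/def2-SVP to ωB97X-D/6-311+G(d,p)//B3LYP-D3(BJ)/def2-SVP raises the barrier, counted from the reactant at its lowest located minimum, by 6.3 kcal/mol. And for the remaining level, in electronic energy in the gas phase, the change from B3LYP-D3(BJ)/def2-SVP to ωB97M-V/def2-TZVP//B3LYP-D3(BJ)/def2-SVP raises the barrier, counted from the reactant at its lowest located minimum, by 11.9 kcal/mol.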